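When the 4-fluorophenoxide replaces a chlorine on this substrate, what does the carbon caught between the incoming oxygen and the outgoing chlorine look like at the transition state? The step as drawn is `[c:3]1(n(c(C(c2c(OC)cccc2)=O)cc1Cl)-c1c(C(c2c(cccc2)OC)=O)n(C)c(Cl)c1Cl)[Cl:6].c1cc(F)cc[c:4]1[O-:1]>>c1c(c(C(=O)c2cc(Cl)[c:3](n2-c2c(c(n(C)c2C(c2c(cccc2)OC)=O)Cl)Cl)[O:1][c:4]2ccc(cc2)F)ccc1)OC.[Cl-:6]`. The drawing shows an attack by an anionic nucleophile at an aromatic carbon that bears a halogen.

Start with the drawing. The substrate is built from two five-membered rings, each with one nitrogen, and the nitrogen of one ring is bonded to a carbon of the other. It carries four chlorines, but only one of them takes part here: Cl6, on C3. C3 is bonded to the ring nitrogen, and that nitrogen carries the second ring. The other neighbour of C3 is a ring carbon with a chlorine of its own. On the far side of the nitrogen, the next ring carbon bears a ketone whose benzene ring carries a methoxy group. In the 4-fluorophenoxide, O1 holds the negative charge and sits on C4, with fluorine across the ring from it.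

Two bonds are at stake: C3-O1 forms and C3-Cl6 breaks, and the chlorine leaves as chloride. What lengths do these two bonds have at the transition state? The substrate has C3-Cl6 of length 1.70 Å at the reactant end. Against that comes C3-O1 at 1.78 Å and C3-Cl6 at 1.78 Å at the transition state. On the other side of the step stands C3-O1 measuring 1.34 Å in the path's last minimum.

To size up each bond and each partner, bond orders (Wiberg) and charges are those of GFN2-xTB. How far has each bond changed at the saddle point? The calculation returns C3-O1 with a bond order of 0.49 at the saddle and C3-Cl6 with a bond order of 0.90. And what of the bond from O1 into the fluorinated ring? Here the structure shows C4-O1 with a bond order of 1.17. Which partner gives electrons? The 4-fluorophenoxide has given up charge at the transition state, and the substrate has taken up charge at the saddle point.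

How high is the climb to this structure, and where does the step come out? As for the energy, barriers start from the complex of the two partners, as gas-phase electronic energy, unless noted. Behind the energies and coordinates stands OrbMol v2, which is a neural network potential. The computation yields a 17.1 kcal/mol barrier. For the step as a whole it has a reaction energy of -25.1 kcal/mol, between the path's two minima, where the products lie together as one complex. A single starting conformer lies behind the barrier. The potential aims to copy ωB97M-V/def2-TZVPD. The energy of the saddle point was lowered by three tenths of a kcal/mol, to agree with DFT on like steps.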